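`C[N+:4](C)([O-:6])[CH2:1][C:9]#[C:5]c1cccc(F)c1`

Start with the bonds to be made and broken, and find their atoms, C5 and O6 for the one, C1 and N4 for the other, in this reaction: `C[N+:4](C)([O-:6])[CH2:1][C:9]#[C:5]c1cccc(F)c1>>C[N:4](C)[O:6][C:5](c1cccc(F)c1)=[C:9]=[CH2:1]`.

As drawn, from left to right, this step is a [2,3] shift of propargylamine N-oxides to O-allenyl hydroxylamines.

What do you have on the left? The reactant is an amine oxide: N4 carries a formal plus charge, two methyl groups, O6 with a formal minus charge, and the methylene carbon C1. C1 is joined to C9, and C9 is triple-bonded to C5, which bears a meta-fluorophenyl ring. And on the right? The product has no formal charges. N4 is a neutral nitrogen with two methyl groups and O6, and O6 is bonded to C5.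

What has changed at the reacting atoms? C5-O6 forms, a new bond from the oxygen to the alkyne carbon that bears the ring. C1-N4 breaks. C9-C1 rises to a double bond, and the triple bond C5-C9 drops to a double bond. You now read C5, C9 and C1 as an allene, with C9 at its centre and C1 as a methylene end.

By reaction energy is meant the difference between the reactant and the product, each at its lowest located minimum; all energies are electronic energies in the gas phase; both levels are run on one set of geometries, from B3LYP-D3(BJ)/def2-SVP.

The reaction energy of this step is -20.3 kcal/mol at B3LYP/def2-SVP, -19.7 kcal/mol at B3LYP-D3(BJ)/def2-SVP; the shift is +0.6 kcal/mol.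

For this class (36 counted steps), shifts run from +0.5 kcal/mol to +3.1 kcal/mol in eight cases of ten, with a median of +2.6 kcal/mol; among those counted, this step lies inside that span.

For a further step of this class, the estimate of the reaction energy at B3LYP-D3(BJ)/def2-SVP is the value at B3LYP/def2-SVP plus 2.6 kcal/mol, usually to within 2.1 kcal/mol (how far that span reaches from its median); that margin is on the change of level alone; a margin of more than half the median (2.1 kcal/mol on 2.6 kcal/mol) leaves the sign of the shift settled in eight cases of ten and its size open between +0.5 kcal/mol and +3.1 kcal/mol: what carries over is which way, not how far.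

Worked on this step, -20.3 kcal/mol plus 2.6 kcal/mol makes -17.7 kcal/mol, where B3LYP-D3(BJ)/def2-SVP gives -19.7 kcal/mol, 2.0 kcal/mol away, inside the margin; if the 2.6 kcal/mol is left out, the gap comes to 0.6 kcal/mol, which is less: this step fares better without the rule.

How often such an estimate holds was counted on some computed cases of the class; for further cases it may hold less often.

With the geometries unchanged, a better level, ωB97M-V/def2-TZVP, gives this step a reaction energy of -13.8 kcal/mol.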